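`[BH3-:9][NH3+:5].COc1cccc([C:8](C(F)(F)F)=[O:1])c1>>[BH2:9][NH2:5].COc1cccc([C@@H:8](C(F)(F)F)[OH:1])c1`

`[BH3-:9][NH3+:5].FC(F)(F)[C:8](C1CC1)=[O:1]>>[BH2:9][NH2:5].FC(F)(F)[C@H:8](C1CC1)[OH:1]`

The two reactions shown share their class: either one, taken from left to right as drawn, is a transfer of two hydrogens from an amine borane to a carbonyl group.

One swap separates the two drawings, and it is on C8: a 3-methoxyphenyl ring in the 3-methoxyphenyl member, a cyclopropyl ring in the cyclopropyl member. Left-hand side in both members: the amine borane, with B9 bonded to N5, a formal negative charge on B9 and a formal positive charge on N5, next to a ketone whose carbonyl carbon C8 carries O1 and a trifluoromethyl group. Right-hand side in both members: a neutral molecule in which B9 and N5 each hold two hydrogens, next to an alcohol.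

Bonds to keep straight. New on the right: H5-O1 and H9-C8. Gone from the left: H5-N5 and B9-H9. C8-O1 is drawn double on the left and single on the right. The formal charges on B9 and N5 are absent from the right-hand side.

Position of the swapped group: it is bonded directly to C8 on both sides, in the ketone and in the alcohol, and C8 is an atom whose bonds change. In the 3-methoxyphenyl member, one ring carbon is next to C8, and the methoxy group is further off, meta to that ring carbon. In the cyclopropyl member, one ring carbon is next to C8 and the ring carries no substituent.

Lower means more negative or less positive, and a lower member is named only where the two differ by more than 1.0 kcal/mol; for both members the reaction energy is taken between the separate, relaxed molecules of the two sides, right-hand side less left-hand side; the four reaction energies are electronic energies, computed for the gas phase; reactants and products keep the structures optimised at B3LYP-D3(BJ)/def2-SVP, at whichever level their energy is computed.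

At B3LYP-D3(BJ)/def2-SVP, -23.2 kcal/mol is computed as the reaction energy of the 3-methoxyphenyl member, -23.6 kcal/mol as that of the cyclopropyl member: a difference of 0.4 kcal/mol, too close to call.

The 3-methoxyphenyl member has a reaction energy of -26.6 kcal/mol at ωB97M-V/def2-TZVP, the cyclopropyl member one of -25.4 kcal/mol; the 3-methoxyphenyl member's reaction energy is the lower of the two, by 1.2 kcal/mol.

The difference, the cyclopropyl member's reaction energy less the 3-methoxyphenyl member's, is what a formal exchange would cost or give: the cyclopropyl member's reaction forwards together with the 3-methoxyphenyl member's backwards.

From B3LYP-D3(BJ)/def2-SVP to ωB97M-V/def2-TZVP, -3.4 kcal/mol is the shift of the 3-methoxyphenyl member's reaction energy and -1.8 kcal/mol that of the cyclopropyl member's: the difference goes from -0.4 kcal/mol to +1.2 kcal/mol, a change of 1.6 kcal/mol.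

From 249 reactions of this class 271 pairs were formed and counted: this change of level shifts a reaction energy by 1.7 kcal/mol and the difference within a pair by 0.5 kcal/mol, median sizes; in eight pairs out of ten the difference changes by at most 1.3 kcal/mol; ranking is possible at B3LYP-D3(BJ)/def2-SVP for 198 pairs: at ωB97M-V/def2-TZVP the ranking comes out the same in 183, opposite in none, too close to call in 15; this pair was itself counted.

In the case of one more pair from this class, the difference at B3LYP-D3(BJ)/def2-SVP serves as the estimate at ωB97M-V/def2-TZVP, to within 1.3 kcal/mol eight times out of ten; of the 198 ranked pairs the ranking survives in 183; single reaction energies are shifted at least twice as much, 1.7 kcal/mol against 0.5 kcal/mol in the median; the counts compare one setting with the other and give no verdict on either level.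

Held against that rule, this pair's difference changes by 1.6 kcal/mol, outside the rule's 1.3 kcal/mol; no ranking can be given at B3LYP-D3(BJ)/def2-SVP; at ωB97M-V/def2-TZVP the 3-methoxyphenyl member is the lower.

How often such an estimate holds was counted on some computed cases of the class; for further cases it may hold less often.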